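As drawn, the two reactants `[H]/N=[C:6](\C)[C:1](=O)/[CH:9]=[CH:3]\N` and `[H]/N=[C:6](\C)[C:1](=O)/[C:9](O)=[CH:3]\N` share one skeleton. C1 is a carbonyl carbon bonded to the imine carbon C6, which bears a methyl group, and to C9. C9 is joined by a double bond to C3, and C3 bears an amino group. The group on C9 is hydrogen in one member and hydroxy in the other. Between reactant and product the bond C1-C6 breaks and the bond C6-C3 forms. As drawn, C9-C3 drops to a single bond and C1-C9 rises to a double bond, so the carbonyl group at C1 is part of a cumulated unit in the products `[H]/N=[C:6](\C)[CH:3](N)[CH:9]=[C:1]=O` and `[H]/N=[C:6](\C)[C@H:3](N)[C:9](O)=[C:1]=O`. The four reacting atoms make up a ring of four at the saddle point. C9 is a member of that ring, next to both C1 and C3, and it takes part in neither the forming nor the breaking bond.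

From the structures alone, a forecaster expected the hydroxy group to matter chiefly in the reactant. The forecaster mistakenly reasoned that the amino and hydroxy groups would both feed electron density into the carbonyl group there, though only the amino group is placed to do so, the hydroxy group being cross-conjugated with the carbonyl. On that premise, it thought that the bridged saddle point would switch part of this donation off. The forecaster concluded that the hydroxy group should stabilise the reactant by a greater amount than the saddle point, and that the hydrogen member would have nothing of this kind to give up.

For the energies a convention is needed: the level is B3LYP-D3/TZVP in the gas phase and the energies are given in electronic energy, unless something else is named; a barrier is counted from the reactant as the data set optimised it on its own. The energies are the RGD1 data set's own, at B3LYP-D3/TZVP; the set assigned each saddle point to its reaction with a trained classifier and reports no path followed from any of them at a DFT level; bond orders and charges are ours, at B3LYP-D3(BJ)/def2-SVP on the data set's geometries. On which member has which barrier: the blind forecast that the hydrogen member would have the lower barrier does not hold: the barrier in electronic energy at B3LYP-D3/TZVP in the gas phase (above the reactant as the data set optimised it on its own) for the hydrogen member, 71.5 kcal/mol, is higher than that for the hydroxy member, 66.8 kcal/mol. Set from one member to the other, the calculation gives that the barrier in electronic energy at B3LYP-D3/TZVP in the gas phase (above the reactant as the data set optimised it on its own) of the hydroxy member lies 4.7 kcal/mol below that of the hydrogen member. On the size of the gap: the blind forecast of 3.0 kcal/mol for the gap by which the hydrogen member would lie below the other, both barriers taken in electronic energy at B3LYP-D3/TZVP in the gas phase (above the reactant as the data set optimised it on its own), came out 7.7 kcal/mol too large.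

The next matter is the two product sides, where the calculation finds that the reaction energy in electronic energy at B3LYP-D3/TZVP in the gas phase (between the molecules of the two sides, each as the data set optimised it on its own) for the hydroxy member, 18.9 kcal/mol, is lower than that for the hydrogen member, 23.4 kcal/mol.

The saddle points themselves come next, and here the bond orders are of Wiberg's kind, in the IAO basis and the charges are IAO charges, at B3LYP-D3(BJ)/def2-SVP on the data set's geometries. On position, the transition state is central in both members. On the forming and breaking bonds, the calculation finds that the two members are about the same in the mean share of their change in bond order that the two forming and breaking bonds have made and the synchronicity, all at the transition state.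

What remains for both members is the charge on the reacting atoms. The migrating carbon carries, by the calculation, a charge of 0.06 e on C6 at the transition state of the hydrogen member and a charge of 0.08 e on C6 at the transition state of the hydroxy member. At the carbon that receives it, the calculation finds that the charge on C3 at the transition state of the hydroxy member, 0.06 e, is more negative than that at the transition state of the hydrogen member, 0.11 e. At the carbon that gives it up, the calculation finds that the charge on C1 at the transition state of the hydrogen member, 0.37 e, is more positive than that at the transition state of the hydroxy member, 0.32 e. Which charge on C1 goes with which barrier in this pair?

In this pair the lower barrier in electronic energy at B3LYP-D3/TZVP in the gas phase goes with the less positive charge on C1 at the transition state.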